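`C[B-:7](C)([CH2:9][CH:8]=[CH2:4])[NH+:2]=[CH2:6]`

Note to self: read the drawing atom by atom, and leave the numbers for afterwards.

Boron B7 carries a formal minus charge and four groups: two methyl groups, the allyl chain through its methylene carbon C9, and the nitrogen N2. N2 carries the formal plus charge, one hydrogen and a double bond to the methylene carbon C6. Along the allyl chain, C9 is joined to C8, and C8 is double-bonded to the terminal carbon C4. So C4 and the imine carbon C6 belong to one molecule, linked on one side through C8, C9 and B7 to N2, and on the other directly through N2.

The step as drawn: `C[B-:7](C)([CH2:9][CH:8]=[CH2:4])[NH+:2]=[CH2:6]>>C[B:7](C)[NH:2][CH2:6][CH2:4][CH:8]=[CH2:9]`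

The step drawn here, read from left to right, is a transfer of the allyl group from boron to the imine carbon within the adduct of an allylborane with an imine, over a ring of six, giving an aminoborane.

Now the two sides against each other. C4-C6 forms and C9-B7 breaks. C8-C9 rises to a double bond, C4-C8 drops to a single bond, and N2-C6 drops to a single bond. On the right, B7 is a neutral boron holding its two methyl groups and N2, and N2 holds one hydrogen and C6. The allyl chain now hangs on C6 through C4, with its double bond at the C9 end. Both formal charges are gone from the drawing. In the calculation, the six reacting atoms at the transition state form a ring, a chair.

Ground rules for all the numbers: what follows is electronic energy at B3LYP-D3(BJ)/def2-SVP in the gas phase wherever nothing else is named, with each barrier counted from the minimum at the reactant end of the path. Also, bond orders are Wiberg bond orders in the IAO basis.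

First thing to pin down: where does the transition state lie? The transition state comes at 27% of the stretch of the path in which the bonds change. And how far have C4-C6 and C9-B7 changed at that saddle point? The two forming and breaking bonds have made 26% of their change in bond order at the transition state, on average: by that measure (under 40% early, over 60% late) it is early; where it lies on the way, in per cent of the stretch, is another measure. Along the path the bonds change in one stage.

The bonds to watch on the path are C4-C6 and C9-B7: at 26% of the stretch of the path in which the bonds change the electronic energy at B3LYP-D3(BJ)/def2-SVP in the gas phase is 2.0 kcal/mol above the minimum at the reactant end of the path, with C4-C6 at 2.28 Å (bond order 0.31), C9-B7 at 1.83 Å (0.62).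

How high is the climb to the saddle point? The calculation finds a barrier in electronic energy above the minimum at the reactant end of the path at B3LYP-D3(BJ)/def2-SVP in the gas phase that comes to 2.0 kcal/mol. Beside it stands a barrier in electronic energy above the minimum at the reactant end of the path at ωB97M-V/def2-TZVP//B3LYP-D3(BJ)/def2-SVP in the gas phase that comes to 4.3 kcal/mol.

Back on C4-C6 and C9-B7: at 96% of the stretch of the path in which the bonds change the electronic energy at B3LYP-D3(BJ)/def2-SVP in the gas phase is 25.1 kcal/mol below the minimum at the reactant end of the path, with C4-C6 at 1.57 Å (bond order 0.95), C9-B7 at 2.62 Å (0.07).

The point at 96% of that stretch is not the path's end: its energy stands 6.5 kcal/mol above the minimum at the product end of the path. The calculation gives a reaction energy of -31.6 kcal/mol in electronic energy between the minima at the two ends of the path at B3LYP-D3(BJ)/def2-SVP in the gas phase.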